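Start from the isopropyl member: `CC(C)[C:5]#[N+:3][O-:4].CC[CH:9]=[S:7]>>CC[C@H:9]1[O:4][N:3]=[C:5](C(C)C)[S:7]1`. The left-hand molecule, `CC(C)[C:5]#[N+:3][O-:4]`, is a short chain of C5, N3 and O4, with a triple bond between C5 and N3, a formal positive charge on N3 and a formal negative charge on O4. An isopropyl group sits on C5, while N3 and O4 carry no group. The right-hand molecule, `CC[CH:9]=[S:7]`, has a double bond between C9 and S7. C9 carries an ethyl group and one hydrogen, and S7 stands at the end of the molecule with nothing else attached.

What has to happen to these two molecules? The product, `CC[C@H:9]1[O:4][N:3]=[C:5](C(C)C)[S:7]1`, holds a ring of five atoms: C5, N3, O4, C9 and S7. Two bonds form, C5-S7 and O4-C9. The drawing pairs C5 with sulfur and O4 with C9, and the opposite pairing appears in none of the four members. C5-N3 is drawn triple on the left and double in the product, and S7-C9 drops to a single bond. C9 ends up joined to both oxygen and sulfur, with its ethyl group and its hydrogen still in place. C5 ends up joined to N3, to S7 and to its own group. In all four members the reacting atoms form a ring of five atoms at the transition state.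

Which position changes from member to member? The group on C5 is the one that varies. The ethyl member starts from `CC[C:5]#[N+:3][O-:4]`, the cyano member from `N#C[C:5]#[N+:3][O-:4]` and the cyclopropyl member from `[O-:4][N+:3]#[C:5]C1CC1`. The partner with C9 and S7 is the same molecule throughout. The varied group stands directly on a reacting atom, two bonds from O4, and in every product it is a substituent on the new ring.

Each of the four groups is joined to C5 through a carbon atom. In the isopropyl and the cyclopropyl member, that carbon bears two other carbons and one hydrogen. In the cyclopropyl member those two other carbons are also joined to each other, closing a ring of three atoms. In the ethyl member, the carbon on C5 bears one other carbon and two hydrogens. In the cyano member, it bears no hydrogen and is triply bonded to a nitrogen. Three members, then, carry saturated carbon groups on C5, and one carries a carbon-nitrogen triple bond within the group itself.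

How high is the barrier to this ring, and do the three saturated groups share one value? Where does the cyano member stand beside them? For the energies, the level is ωB97M-V/def2-TZVP//B3LYP-D3(BJ)/def2-SVP in the gas phase, the energies are given in electronic energy and a barrier is counted from the separated molecules, unless something else is named. In rising order of the barrier in electronic energy above the separated molecules at ωB97M-V/def2-TZVP//B3LYP-D3(BJ)/def2-SVP in the gas phase: the cyclopropyl member, 1.1 kcal/mol, and the isopropyl member, 1.3 kcal/mol, and the ethyl member, 2.0 kcal/mol, about the same; the cyano member, 5.7 kcal/mol. Across the four members the calculation spans a range of 4.6 kcal/mol between the lowest and the highest value of the barrier in electronic energy above the separated molecules at ωB97M-V/def2-TZVP//B3LYP-D3(BJ)/def2-SVP in the gas phase in the series.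

Which other quantity changes from member to member along with the barrier? Take the energy of the whole change, from the separate molecules to the ring. In rising order of the reaction energy in electronic energy between the separate, relaxed molecules of the two sides at ωB97M-V/def2-TZVP//B3LYP-D3(BJ)/def2-SVP in the gas phase: the cyclopropyl member, -50.5 kcal/mol, and the isopropyl member, -50.2 kcal/mol, and the cyano member, -49.9 kcal/mol, and the ethyl member, -49.8 kcal/mol, about the same.

Now the geometry of the saddle point. How far apart do the atoms of each new bond stand there? Take the oxygen end of the forming ring. In rising order of the length of O4-C9 at the transition state: the cyclopropyl member, 2.25 Å; the isopropyl member, 2.30 Å, and the ethyl member, 2.31 Å, about the same; the cyano member, 2.42 Å.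

The sulfur end comes next. The optimised structures have C5-S7 measuring 2.50 Å at the transition state of the cyclopropyl member and C5-S7 measuring 2.48 Å at the transition state of the isopropyl member. The remaining two have C5-S7 measuring 2.48 Å at the transition state of the ethyl member and C5-S7 measuring 2.45 Å at the transition state of the cyano member.

Distance is one measure, and bond order is another. How far has each new bond come on the way to the ring? Here bond orders are Wiberg bond orders in the IAO basis, at B3LYP-D3(BJ)/def2-SVP. On that footing, the transition state is early in all four members.

Within a single member, how do the two new bonds stand to each other? O4-C9 and C5-S7 are about equally far along at the transition state of the cyclopropyl member, and C5-S7 and O4-C9 are about equally far along at the transition state of the isopropyl member. At the transition state of the ethyl member, C5-S7 and O4-C9 are about equally far along. In figures for the group with the three-membered ring, C5-S7 has covered 24% of the way to its product bond order at the transition state of the cyclopropyl member, and O4-C9 has covered 25% of the way to its product bond order.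

That leaves the member with the triple bond in its group. What do its two new bonds show? C5-S7 has covered 25% of the way to its product bond order at the transition state of the cyano member, and O4-C9 has covered 19% of the way to its product bond order.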